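The bonds to be made in `COC(=O)C[c:9]1[n:4][n:11][cH:1][n:5][n:7]1.C[CH:3]=[CH2:10]>>COC(=O)C[C@@:9]12[N:4]=[N:11][C@@H:1]([N:5]=[N:7]1)[C@H:3](C)[CH2:10]2` are C9-C10 and C1-C3. C9 is the ring carbon that carries the side chain with the ester group, and C1 is the ring carbon that carries a hydrogen. C10 is the methylene end of the alkene, and C3 is the end that carries the methyl group. Every atom of both molecules stands in the product, and what gives way on the path is bond order. C10-C3 drops to a single bond. In the six-membered ring, C9-N7, C9-N4, N5-C1 and N11-C1 drop to single bonds, while N7-N5 and N4-N11 rise to double bonds. C9 and C1 are then joined by three bridges: N4 and N11, N7 and N5, and C10 and C3.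

As drawn, from left to right, this step is a Diels-Alder reaction of an azine with an alkene or allene.

The saddle point and the minima on both sides of this step were optimised at B3LYP-D3(BJ)/def2-SVP, and every other level here is a single point on those geometries. How high does the saddle point stand at the geometry's own level? What does going to M06-2X/6-31G(d) do to that barrier, and what does going to ωB97X-D/6-311+G(d,p) do to it? Here the level is B3LYP-D3(BJ)/def2-SVP in the gas phase, energies are told in electronic energy and a barrier is measured from the separated molecules, save where something else is named.

The shifts come ahead of the barriers themselves. For the first single point, in electronic energy in the gas phase, the change from B3LYP-D3(BJ)/def2-SVP to M06-2X/6-31G(d)//B3LYP-D3(BJ)/def2-SVP moves the barrier, counted from the separated molecules, by 0.3 kcal/mol: the two values count as about the same. For the second single point, in electronic energy in the gas phase, the change from B3LYP-D3(BJ)/def2-SVP to ωB97X-D/6-311+G(d,p)//B3LYP-D3(BJ)/def2-SVP raises the barrier, counted from the separated molecules, by 5.2 kcal/mol.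

What, then, are the barriers themselves, taken in the same order of levels? The calculation places the saddle point of this step at a barrier of 7.2 kcal/mol above the separated molecules, in electronic energy at B3LYP-D3(BJ)/def2-SVP in the gas phase. The first single point on that structure carries a barrier of 7.5 kcal/mol above the separated molecules, in electronic energy at M06-2X/6-31G(d)//B3LYP-D3(BJ)/def2-SVP in the gas phase. The second single point on it carries a barrier of 12.4 kcal/mol above the separated molecules, in electronic energy at ωB97X-D/6-311+G(d,p)//B3LYP-D3(BJ)/def2-SVP in the gas phase.

There remains the distance between the two ends of the path. How far apart do the separated molecules and the bridged product lie at these three levels? The optimised minima come out with a reaction energy that comes to -25.4 kcal/mol between the separate, relaxed molecules of the two sides, in electronic energy at B3LYP-D3(BJ)/def2-SVP in the gas phase. The first single point on those minima carries a reaction energy that comes to -31.4 kcal/mol between the separate, relaxed molecules of the two sides, in electronic energy at M06-2X/6-31G(d)//B3LYP-D3(BJ)/def2-SVP in the gas phase. The second single point on them carries a reaction energy that comes to -27.8 kcal/mol between the separate, relaxed molecules of the two sides, in electronic energy at ωB97X-D/6-311+G(d,p)//B3LYP-D3(BJ)/def2-SVP in the gas phase.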